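`C/[C:4]([CH3:3])=[CH:2]/[CH:1]=[N:7]/c1ccccc1`

The bonds at issue are H3-N7, which has to form, and H3-C3, which has to break, in the step `C/[C:4]([CH3:3])=[CH:2]/[CH:1]=[N:7]/c1ccccc1>>C[C:4](=[CH2:3])/[CH:2]=[CH:1]\[NH:7]c1ccccc1`. The step drawn here, read from left to right, is a [1,5] sigmatropic shift of hydrogen from a methyl group, cis to the imine carbon and facing the lone pair of nitrogen, to the nitrogen of a 1-azadiene, giving a dienamine.

Reading the drawing atom by atom shows what else the step asks for. On the left, C3 is a methyl carbon that carries H3 and is bound to C4. C4 also bears a second methyl group and is joined by a double bond to C2. C2 is joined by a single bond to C1, and C1 by a double bond to N7, which carries the phenyl ring and no hydrogen. The atoms between the old and the new partner of H3 are thus C4, C2 and C1. On the right, the former H3 is bound to N7, and C3 has become a methylene end. Along the chain from C3 to N7, the drawn sequence of single, double, single, double has turned into double, single, double, single: C3-C4 rises to a double bond, C4-C2 drops to a single bond, C2-C1 rises to a double bond and C1-N7 drops to a single bond. What the drawing leaves open is the height of the path and the place of the transition state on it.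

To follow H3 along the path, two conventions are needed. The level is B3LYP-D3(BJ)/def2-SVP in the gas phase and the energies are given in electronic energy, unless something else is named; a barrier is counted from the minimum at the reactant end of the path. By bond order is meant the Wiberg bond order in the IAO basis, by charge the IAO charge.

The atoms to look at are H3, C3 and N7. 4% into the stretch of the path in which the bonds change, the electronic energy at B3LYP-D3(BJ)/def2-SVP in the gas phase stands at 9.5 kcal/mol above the minimum at the reactant end of the path; H3-N7 is 1.93 Å long (bond order 0.05), H3-C3 is 1.10 Å long (0.88).

Where does the transition state lie? The transition state lies at 44% of the stretch of the path in which the bonds change. How high does it stand? The climb comes out as a 25.1 kcal/mol barrier in electronic energy above the minimum at the reactant end of the path at B3LYP-D3(BJ)/def2-SVP in the gas phase, set beside a 28.9 kcal/mol barrier in electronic energy above the minimum at the reactant end of the path at ωB97M-V/def2-TZVP//B3LYP-D3(BJ)/def2-SVP in the gas phase. What do H3-N7 and H3-C3 look like at that point? 44% into the stretch of the path in which the bonds change, the electronic energy at B3LYP-D3(BJ)/def2-SVP in the gas phase stands at 25.1 kcal/mol above the minimum at the reactant end of the path; H3-N7 is 1.32 Å long (bond order 0.44), H3-C3 is 1.40 Å long (0.44). How far have the bond changes come there? Judged by how far the bond changes have come at the transition state, 52% on average (under 40% early, over 60% late), the transition state is central; the per cent of the stretch says where it lies on the way, which is another measure. The path runs in one stage.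

Beyond this point, the atoms to look at remain H3, N7 and C3. 75% into the stretch of the path in which the bonds change, the electronic energy at B3LYP-D3(BJ)/def2-SVP in the gas phase stands at 12.9 kcal/mol above the minimum at the reactant end of the path; H3-N7 is 1.03 Å long (bond order 0.79), H3-C3 is 1.80 Å long (0.09). The point at 75% of that stretch is not the path's end: its energy stands 11.4 kcal/mol above the minimum at the product end of the path. The step has a reaction energy in electronic energy between the minima at the two ends of the path at B3LYP-D3(BJ)/def2-SVP in the gas phase that comes to 1.5 kcal/mol.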